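Let us start with what sits on the reacting atoms in `C[c:4]1oc(=O)[cH:6][cH:3][cH:9]1.CO[C:8]#[C:5]C>>CO[C:8]1=[C:5](C)[C@@H:6]2C(=O)O[C@@:4]1(C)[CH:9]=[CH:3]2`. In the six-membered ring, C4 carries a methyl group and the ring oxygen, and C9 is its neighbour. C6 bears a hydrogen and stands next to the ring carbonyl, with C3 as its other ring neighbour. On the alkyne, C8 carries the methoxy group and C5 carries a methyl group. Two bonds form, C6-C5 and C4-C8. In the product, C5-C8 and C3-C9 are both drawn as double bonds.

The step drawn here, read from left to right, is a Diels-Alder reaction of a 2-pyrone with an alkyne.

From these structures one would expect a reluctant diene, since some ring delocalization should be given up. One would also expect the alkyne to be a poor partner, since its linear triple bond would have to bend toward C4 and C6. The forecaster reasoned that the ring carbonyl should leave the diene electron-poor, and it reasoned that the methoxy oxygen should push density onto C5. The forecaster concluded that this match would lower the barrier appreciably. For the product, the forecaster reasoned that two new sigma bonds should pay strongly for two lost pi bonds. It reasoned that lost ring delocalization and the new bicyclic bridge would pay part of that back. The step should still be clearly exothermic.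

Now we go to the calculation. The level is ωB97M-V/def2-TZVP//B3LYP-D3(BJ)/def2-SVP in the gas phase and the energies are given in electronic energy, unless something else is named; a barrier is counted from the separated molecules. The climb to the saddle point is a barrier in electronic energy above the separated molecules at ωB97M-V/def2-TZVP//B3LYP-D3(BJ)/def2-SVP in the gas phase that comes to 23.2 kcal/mol. On the height of this climb, the blind forecast of 24.0 kcal/mol for the barrier in electronic energy above the separated molecules at ωB97M-V/def2-TZVP//B3LYP-D3(BJ)/def2-SVP in the gas phase was 0.8 kcal/mol too high, which counts as a hit.

Next we keep the geometries and swap the method. Keeping the structures of the saddle point and of the minima on both sides as B3LYP-D3(BJ)/def2-SVP gave them, the barrier in electronic energy above the separated molecules in the gas phase is 19.2 kcal/mol at B3LYP-D3(BJ)/def2-SVP, 23.0 kcal/mol at B3LYP-D3(BJ)/def2-TZVP, 24.3 kcal/mol at M06-2X/def2-TZVP and 23.2 kcal/mol at ωB97M-V/def2-TZVP. Now we take each shift in turn. Set against B3LYP-D3(BJ)/def2-SVP, B3LYP-D3(BJ)/def2-TZVP//B3LYP-D3(BJ)/def2-SVP raises the barrier, counted from the separated molecules, by 3.8 kcal/mol, both in electronic energy in the gas phase. In the same comparison, set against B3LYP-D3(BJ)/def2-SVP, M06-2X/def2-TZVP//B3LYP-D3(BJ)/def2-SVP raises the barrier, counted from the separated molecules, by 5.1 kcal/mol, both in electronic energy in the gas phase.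

That leaves the place where the step leads. The path ends with a -37.6 kcal/mol reaction energy in electronic energy between the minima at the two ends of the path at ωB97M-V/def2-TZVP//B3LYP-D3(BJ)/def2-SVP in the gas phase. Its geometries also give a -32.4 kcal/mol reaction energy in electronic energy between the minima at the two ends of the path at B3LYP-D3(BJ)/def2-SVP in the gas phase. We also have a -43.0 kcal/mol reaction energy in electronic energy between the separate, relaxed molecules of the two sides at ωB97M-V/def2-TZVP//B3LYP-D3(BJ)/def2-SVP in the gas phase. The blind forecast of -28.0 kcal/mol for the reaction energy in electronic energy between the separate, relaxed molecules of the two sides at ωB97M-V/def2-TZVP//B3LYP-D3(BJ)/def2-SVP in the gas phase was 15.0 kcal/mol too high.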